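I start with what the forecaster could see. It had the drawn structures, the list of bonds that change, the level and the medium. It had no energy, no length, no bond order from the calculation.

The reactant is `C[C:5](C)([C:6]#N)[CH:8](O)[C:1](N)=O`. One molecule goes in, two come out: `C[C:5](C)=[CH:8]O` and `N#[C:6][C:1](N)=O`. I read the labels. C5 is the quaternary carbon, with two methyl groups and the cyano carbon C6. C8 is its neighbour and bears the hydroxyl group. C1 is the amide carbon, attached to C8. The bookkeeping is short. C5-C6 breaks. C8-C1 breaks. C1-C6 forms. The cyano group moves from C5 to C1, and the amide fragment departs with it. C5 and C8 stay joined and are drawn with a double bond in the enol. The reacting atoms C5, C6, C1 and C8 make a ring of four atoms at the transition state.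

Now the forecaster's line of thought. The forecaster reasoned that a four-center shift should be costly, since the overlap at the migrating carbon would be poor. It thought the cyano group would be a good migrating group, since its linear pi system could bridge two carbons. The forecaster judged that the amide carbonyl should make C1 a good acceptor. It expected the hydroxyl group on C8 to help by donating into the forming enol double bond. Against that, the forecaster reasoned that a strong bond to a quaternary carbon would have to go and that one molecule would split into two. The barrier should then be high but not extreme, in the forecaster's view. For the geometry, the forecaster pictured the changing bonds as roughly half-made. It expected C8-C1 to be somewhat longer than C1-C6, since it thought cleavage would trail formation in a cyano shift. With making and breaking balanced, the forecaster concluded that the transition state should be central.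

I go to the geometry and take the new bond as my starting point. The optimised saddle point has C1-C6 measuring 1.77 Å at the transition state, against C1-C6 measuring 1.48 Å at the product end of the path. The blind forecast of 2.05 Å for C1-C6 at the transition state came out 0.28 Å too long.

Next the bond from C8 to the amide carbon. It starts with C8-C1 measuring 1.54 Å at the reactant end of the path, and the saddle point shows C8-C1 measuring 1.63 Å at the transition state. On this distance, the forecast of 2.10 Å for C8-C1 came out 0.47 Å too long. The guess that C8-C1 would be longer than C1-C6 at the transition state did not hold: it is the shorter of the two.

The third bond is the one that releases the cyano group. Here C8-C1 at the transition state, 1.63 Å, is shorter than C5-C6, 2.16 Å.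

How far has each bond come? A convention is due: the bond orders are of Wiberg's kind, in the IAO basis and the charges are IAO charges, at B3LYP-D3(BJ)/def2-SVP. Then C5-C6 stands at 76% of its change in bond order at the transition state, and C1-C6 stands at 61% of its change in bond order. For the amide side, C8-C1 stands at 16% of its change in bond order. I take the mean: on average the three forming and breaking bonds stand at 51% of their change in bond order. As for where the saddle point sits, the blind forecast that the transition state would be central holds: this is a central transition state.

I check the sequence too. Along the path C5-C6 changes before C8-C1, and along the path C8-C1 lags behind C1-C6. The path has a single stage.

A look at C5, the carbon that gives up the cyano group. The calculation finds C5 with a charge of 0.01 e at the reactant end of the path and C5 with a charge of 0.26 e at the transition state.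

What remains is the energy, and that needs its convention: energies are given in electronic energy at ωB97M-V/def2-TZVP//B3LYP-D3(BJ)/def2-SVP in the gas phase, unless something else is named, and a barrier is counted from the minimum at the reactant end of the path. The two minima are separated by a 26.3 kcal/mol reaction energy in electronic energy between the minima at the two ends of the path at ωB97M-V/def2-TZVP//B3LYP-D3(BJ)/def2-SVP in the gas phase. The climb to the four-membered array comes out as an 86.4 kcal/mol barrier in electronic energy above the minimum at the reactant end of the path at ωB97M-V/def2-TZVP//B3LYP-D3(BJ)/def2-SVP in the gas phase. The blind forecast of 43.0 kcal/mol for the barrier in electronic energy above the minimum at the reactant end of the path at ωB97M-V/def2-TZVP//B3LYP-D3(BJ)/def2-SVP in the gas phase came out 43.4 kcal/mol too low.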